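A: How high is the barrier in these molecules?

B: Let us read the drawings before we touch any energy. Here is `c1cc2n[nH]cc2c(Oc2c[cH:2][c:1](-[c:3]3[c:5]([CH3:9])ncn[c:6]3[CH3:8])[c:4]([CH3:10])c2)n1`, case A: a benzene ring with C1 bonded to C3 of a pyrimidine ring, and C1-C3 is the moving part. Here is `Cc1cccc(NC(=O)c2c(=O)c[c:12]([CH3:20])[n:18](-[c:17]3[c:16]([CH3:15])c(C)cc[cH:19]3)[c:13]2[CH3:11])c1C`, case B: a pyridone ring whose nitrogen N18 is bonded to C17 of a benzene ring, and N18-C17 is the moving part.

A: OrbMol v2 (a neural network potential) produced both energies and geometries. What does the moving part do in each drawing?

B: The step, each time, is the passage of two linked aromatic rings through one plane. Both drawings share that motion, and both share the count of groups on the flanks of the axis. They part at the axis itself: carbon joins carbon in case A, and nitrogen joins carbon in case B. The pyridone ring of case B also holds a carbonyl group opposite N18.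

A: Take the flanks of case A first, atom by atom.

B: Next to the axis of case A, C5 bears a methyl group, C6 bears a methyl group, C4 bears a methyl group and C2 bears a hydrogen. Going through the plane brings C4 of case A past C6 and C2 past C5.

A: And the flanks of case B?

B: Next to the axis of case B, C13 bears a methyl group, C12 bears a methyl group, C16 bears a methyl group and C19 bears a hydrogen. At the transition state C13 of case B faces C19 and C12 faces C16.

A: Now back to my opening question, with numbers this time.

B: Barriers count from the starting minimum, in gas-phase electronic energy. The calculation shows a climb of 32.4 kcal/mol to the saddle point for case A and a 38.0 kcal/mol barrier for case B. Each barrier comes from one starting conformer only.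

A: Follow case A for me, from the start to the end.

B: The twist of one ring against the other of case A is about 90° at the start, 12° at the saddle and about 90° at the end. The dihedral angle C4-C1-C3-C5 of case A measures 171° in the transition state. On the edge where C4 of case A faces C6, the closest contact at the saddle point is H10···H8 at 1.99 Å. Where C2 of case A passes C5, H2···H9 closes to 2.09 Å in the transition structure. C1-C3 of case A moves from 1.49 Å through 1.50 Å at the saddle to 1.49 Å. At the start the angle C2-C1-C3 of case A is 120°, at the transition state 115°, at the end 120°. The end of case A lies at 0.1 kcal/mol against the start, which counts as level.

A: Now case B, along the same path.

B: The twist about N18-C17 of case B reads 23° at the saddle point, against about 85° at the start and about 85° at the end. The dihedral angle C13-N18-C17-C16 of case B measures 174° in the transition structure. At the transition state, where C13 of case B meets C19, H11···H19 is down to 2.33 Å. On the edge where C12 of case B faces C16, the closest contact at the transition state is H20···H15 at 2.06 Å. N18-C17 of case B is 1.44 Å at the start, 1.46 Å at the transition state and 1.44 Å at the end. At the saddle point the angle N18-C17-C16 of case B comes to 126°; it is 119° at the start and 120° at the end. The end minus the start of case B comes to 0.0 kcal/mol, and the two count as level.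

A: The potential was trained to match ωB97M-V with def2-TZVPD. Look away from the axis for a moment, and read me the far ends of both drawings.

B: In case A, the carbon opposite C1 carries an oxygen bridge to a pyridine ring fused to a pyrazole ring. In case B, the ring carbon bonded to C13 carries an amide whose nitrogen bears a benzene ring with a pair of methyl groups, and the benzene ring on N18 carries a further methyl group beside C16. The molecules differ in more than the groups beside the axis.

A: How far did the search for saddle points go?

B: Each molecule has a single computed saddle point here, and more may exist.

A: Set the barriers side by side, then: how do they compare?

B: Case A passes over a barrier 5.6 kcal/mol lower than that of case B.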